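A: Start from `C/[CH:7]=[C:9](/C)[CH:1](C)[CH:4](C)[NH2:8]` as drawn. N8 is a primary amine nitrogen on C4, and C4 also bears a methyl group. C4 is bonded to C1, which has a methyl group of its own and is joined to C9. C9 carries a methyl group and is double-bonded to C7, and C7 ends in another methyl group.

B: So from H8 on nitrogen you can walk N8, C4, C1, C9, C7. What do you propose?

A: H8 moves across. N8-H8 breaks and C7-H8 forms. C1-C4 breaks, which cuts the molecule in two. C4-N8 rises to a double bond, C1-C9 rises to a double bond, and C9-C7 drops to a single bond. With labels: `C/[CH:7]=[C:9](/C)[CH:1](C)[CH:4](C)[NH2:8]>>C[CH2:7]/[C:9](C)=[CH:1]\C.[H]/[N:8]=[CH:4]\C`.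

B: The fragments, then?

A: An alkene, `C/C=C(/C)CC`, and an imine, `[H]/N=C\C`.

B: And the shape of the saddle point?

A: There the reacting atoms form a ring of six atoms: H8, N8, C4, C1, C9 and C7.

B: Where were the structures found?

A: The saddle point and the minima on either side of it were optimised at B3LYP-D3(BJ)/def2-SVP in the gas phase. The other levels are single points on those geometries.

B: Then my questions. How high is the barrier at the geometry's own level? What do the other levels give for it? What is the reaction energy? By how much does each barrier differ from the first?

A: The convention before any energy: what follows is electronic energy at B3LYP-D3(BJ)/def2-SVP in the gas phase wherever nothing else is named, with each barrier counted from the minimum at the reactant end of the path.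

B: Good. The barriers.

A: With the saddle point and the minima on both sides kept as optimised at B3LYP-D3(BJ)/def2-SVP, the barrier in electronic energy above the minimum at the reactant end of the path in the gas phase comes to 44.9 kcal/mol at B3LYP-D3(BJ)/def2-SVP, 45.7 kcal/mol at B3LYP/def2-SVP, 52.0 kcal/mol at M06-2X/def2-TZVP and 53.4 kcal/mol at ωB97M-V/def2-TZVP.

B: Now the reaction energies, in the same order of levels.

A: Between reactant and the two fragments the optimisation level has a 14.4 kcal/mol reaction energy in electronic energy between the minima at the two ends of the path at B3LYP-D3(BJ)/def2-SVP in the gas phase. Leaving out the dispersion term yields an 11.8 kcal/mol reaction energy in electronic energy between the minima at the two ends of the path at B3LYP/def2-SVP//B3LYP-D3(BJ)/def2-SVP in the gas phase.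

B: And the two remaining levels?

A: One single point returns a 15.7 kcal/mol reaction energy in electronic energy between the minima at the two ends of the path at M06-2X/def2-TZVP//B3LYP-D3(BJ)/def2-SVP in the gas phase. The other returns a 15.3 kcal/mol reaction energy in electronic energy between the minima at the two ends of the path at ωB97M-V/def2-TZVP//B3LYP-D3(BJ)/def2-SVP in the gas phase.

B: Now the shifts of the barrier against the geometry's own level.

A: In the calculation, going from B3LYP-D3(BJ)/def2-SVP to B3LYP/def2-SVP//B3LYP-D3(BJ)/def2-SVP, in electronic energy in the gas phase, moves the barrier, counted from the minimum at the reactant end of the path, by 0.7 kcal/mol, which counts as about the same.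

B: Next level.

A: For this saddle point, going from B3LYP-D3(BJ)/def2-SVP to M06-2X/def2-TZVP//B3LYP-D3(BJ)/def2-SVP, in electronic energy in the gas phase, raises the barrier, counted from the minimum at the reactant end of the path, by 7.1 kcal/mol.

B: And the remaining one?

A: Here going from B3LYP-D3(BJ)/def2-SVP to ωB97M-V/def2-TZVP//B3LYP-D3(BJ)/def2-SVP, in electronic energy in the gas phase, raises the barrier, counted from the minimum at the reactant end of the path, by 8.5 kcal/mol.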